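`[c:10]1([cH:9]cc(c2[c:7]1[n:6]cc(C(N)=O)c2N)F)-[c:4]1[c:1]([CH3:8])cc2c([cH:3]1)[nH]c([nH]2)=O`

We start with two ring systems. On one side sits a quinoline, a benzene ring fused to a pyridine ring that holds N6; on the other sits a benzimidazolone, a benzene ring fused to a five-membered ring with two nitrogens and a carbonyl group. One single bond, C4-C10, joins them. Here is the whole molecule: `[c:10]1([cH:9]cc(c2[c:7]1[n:6]cc(C(N)=O)c2N)F)-[c:4]1[c:1]([CH3:8])cc2c([cH:3]1)[nH]c([nH]2)=O`. Nothing forms or breaks, and start and end are drawn alike. What happens here is the passage of two linked aromatic rings through a common plane. The quinoline also carries a fluorine, an amino group and a carboxamide, all on the far side of the bond, and we set those aside. Behind energies and structures stands the neural network potential OrbMol v2. Now we read the neighbours of the bond on the board. Around C4-C10, C7 belongs to a fused ring, C9 bears a hydrogen, C1 bears a methyl group and C3 bears a hydrogen. We keep our eyes on the methyl group with H8, on H9, on H3 and on N6. Which atoms meet as the rings pass each other? How near do they come? Does C4-C10 stretch on the way? What does the whole passage cost? In the flat form C1 lines up with C9, and C3 with C7. A second flat form, C1 beside C7, was left out. We follow this one route through its three points. The twist about C4-C10 is about 70° in the form it leaves, 0° at the saddle point and about 70° in the form it reaches. The potential approximates ωB97M-V in def2-TZVPD. At the transition state, where C1 meets C9, H8···H9 is down to 1.87 Å. Where C3 passes C7, the nearest approach is H3···N6 at 1.92 Å. At the saddle point C4-C10 stands at 1.52 Å; it is 1.49 Å in the form it leaves and 1.49 Å in the form it reaches. In the form it leaves the angle C4-C10-C9 is 120°, at the transition state 119°, in the form it reaches 120°. Gas-phase electronic energy is meant, counted from the starting form, except where stated. The passage costs a barrier of 16.4 kcal/mol in electronic energy. The barrier rests on one initial conformer. We also write on the board a free energy barrier of 18.1 kcal/mol at 298 K (low modes after Grimme). The end lies at 0.0 kcal/mol in electronic energy against the start, which counts as level, and in free energy at 298 K the end lies at 0.0 kcal/mol against the start.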